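`[CH2:2]=[O+:8][O-:3].N#Cc1ccc([CH:9]=[CH2:6])cc1>>N#Cc1ccc([C@H:9]2[O:3][O:8][CH2:2][CH2:6]2)cc1`

`[CH2:2]=[O+:8][O-:3].COc1cccc([CH:9]=[CH2:6])c1>>COc1cccc([C@H:9]2[O:3][O:8][CH2:2][CH2:6]2)c1`

The pair shown is made of two reactions of a single class: from left to right as drawn, a 1,3-dipolar cycloaddition of a carbonyl oxide to an alkene each time.

One group separates the two reactions: the aryl group on C9 is 4-cyanophenyl in the 4-cyanophenyl member and 3-methoxyphenyl in the 3-methoxyphenyl member. On the left-hand side of each stand two molecules. One is the same carbonyl oxide in both, with C2 double-bonded to a positively charged O8, which also carries a negatively charged O3. The other is an alkene whose C9 is double-bonded to the methylene end C6. On the right-hand side of each stands one molecule, with a five-membered ring of three carbons and two oxygens. The bond changes are the same in both members. C2-C6 forms and O3-C9 forms, and these two new bonds close the ring. C2-O8 drops to a single bond, and C6-C9 drops to a single bond. No link between two atoms is gone; the formal charges on O8 and O3 are. The aryl group stands on C9, an atom whose bonds change: an alkene carbon on the left, a ring carbon on the right. Within it, on each side, the cyano group stands para to C9 and the methoxy group meta to C9, both further off from the changing bonds.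

Which member has the lower, that is the more negative, reaction energy is said only for differences above 1.0 kcal/mol; the four numbers rest on the structures optimised at B3LYP-D3(BJ)/def2-SVP, on which the harmonic frequencies are computed at the same level; the four reaction energies are computed at B3LYP-D3(BJ)/def2-SVP for the gas phase; for both members the reaction energy is taken between the separate, relaxed molecules of the two sides, right-hand side less left-hand side; each free energy is that of ideal gases at 1 atm and 298.15 K; where two molecules become one, the free motion of two is traded for vibration in one, and the entropy so lost puts the reaction energy in free energy above the electronic one. In electronic energy the 4-cyanophenyl member shows a reaction energy of -65.8 kcal/mol, the 3-methoxyphenyl member one of -66.4 kcal/mol: a difference of 0.6 kcal/mol, too close to call. In free energy the reaction energy of the 4-cyanophenyl member is -48.3 kcal/mol and that of the 3-methoxyphenyl member -49.4 kcal/mol, so that the 3-methoxyphenyl member lies 1.1 kcal/mol lower. Run the 3-methoxyphenyl member's reaction forwards and the 4-cyanophenyl member's backwards, on paper: the energy of that exchange is the 3-methoxyphenyl member's reaction energy less the 4-cyanophenyl member's. Between electronic energy and free energy the shifts in reaction energy are +17.5 kcal/mol for the 4-cyanophenyl member, +17.0 kcal/mol for the 3-methoxyphenyl member; the difference reads -0.6 kcal/mol in electronic energy and -1.1 kcal/mol in free energy and so changes by 0.5 kcal/mol. In this class, where 196 pairs of 175 reactions are counted, one reaction energy shifts by 17.9 kcal/mol and a pair's difference by 0.4 kcal/mol (median sizes); in eight pairs out of ten the difference changes by 0.8 kcal/mol at most; of 136 pairs with a lower member in electronic energy, that member is still the lower in free energy in 121, the other one in none, and the call is too close in 15; this pair was itself counted. For one more pair from the class, the difference in electronic energy is kept as the estimate in free energy, with 0.8 kcal/mol either way covering eight cases out of ten; in 121 of the 136 ranked pairs the lower member stays the same; the 0.4 kcal/mol of a difference compares with 17.9 kcal/mol for a reaction energy on its own: at least double; the 0.8 kcal/mol reflects how the differences scatter, not how accurate the harmonic treatment is. The rule, applied to this pair, misses by 0.5 kcal/mol, within the 0.8 kcal/mol allowed; in electronic energy no lower member can be named, while in free energy the 3-methoxyphenyl member lies lower.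

How often such an estimate holds was counted on some computed cases of the class; for further cases it may hold less often.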